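`C[C@@H:5](CC=O)[C:8]#[N:3]`

The bond to make is C5-N3 and the bond to break is C5-C8, in the step drawn as `C[C@@H:5](CC=O)[C:8]#[N:3]>>C[C@@H:5](CC=O)[N+:3]#[C-:8]`. In this step a carbon-nitrogen bond forms and a carbon-carbon bond breaks; the steps of its class, steps that start from one molecule, taken from two public data sets and computed anew, all share this pattern of bonds between the same elements. The class takes in which changing bonds share an atom and leaves out all else in a structure; in size the members go up to 10 non-hydrogen atoms.

The reactant `C[C@H:5]([C:8]#[N:3])CC=O` is an aldehyde on a four-carbon chain, with a cyano group on the third carbon, counted from the carbonyl end. C5 is that third carbon, and it is a stereocentre. It carries one hydrogen, a methyl group, a methylene group that leads on to the aldehyde carbon, and C8 of the cyano group. The aldehyde carbon stands two bonds away from C5. C8 has two neighbours, C5 and N3, and a triple bond ties it to N3. N3 is the end atom of the cyano group, bonded to C8 alone and drawn with no formal charge. The product `[C-:8]#[N+:3][C@@H:5](C)CC=O` is an isocyanide. Its new bond joins C5 to N3, and N3 now bears a formal positive charge and has C5 and C8 as neighbours. C8 is now the end atom, tied by the triple bond to N3 alone, and it bears a formal negative charge.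

Geometries from B3LYP-D3(BJ)/def2-SVP; on them electronic energies in the gas phase, barriers from the minimum at the reactant end of the path. 57.9 kcal/mol at M06-2X/def2-TZVP, 57.0 kcal/mol at ωB97M-V/def2-TZVP: this step's barrier moves by -0.9 kcal/mol between the two. Eight of ten of the 297 steps of its class computed alike show a move between -1.4 kcal/mol and +2.3 kcal/mol, with a median of -0.6 kcal/mol: this step lies inside that span. A median move of -0.6 kcal/mol is less than the scatter around it: the allowance counts for more than the median; take the barrier at M06-2X/def2-TZVP of a next step computed alike and add the median of its class; the barrier at ωB97M-V/def2-TZVP should lie within 2.9 kcal/mol of that: in the class itself that held for eight of ten or more of the steps. This step itself: 57.9 kcal/mol at M06-2X/def2-TZVP against 57.0 kcal/mol at ωB97M-V/def2-TZVP, 0.9 kcal/mol apart; with the median added 57.3 kcal/mol, 0.3 kcal/mol apart: within the allowance. The 297 steps counted include this step.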